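The bond to be made and the bond to be broken stand in this reaction, `COC[C:2](/[CH:7]=[N:1]/C)=[CH:8]/[O:9][C:6](C)=O>>COC/[C:2](=[CH:7]/[N:1](C)[C:6](C)=O)[CH:8]=[O:9]`: N1-C6 forms, and O9-C6 breaks.

The step drawn here, read from left to right, is a 1,5-shift of an acyl group from oxygen to nitrogen.

What does the reactant hold? It is an open chain built around C2, which is bonded to a methoxymethyl group and to two reacting carbons, C7 and C8. C7 carries one hydrogen and is the carbon of an imine, whose nitrogen N1 bears a methyl group. C8 carries one hydrogen and is the far end of the alkene C2-C8; through O9 it bears the acetyl group, so this end of the molecule is an enol acetate. C6 is the carbonyl carbon of that acetyl group, with its methyl group and its carbonyl oxygen.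

What changes in the chain between the two nitrogen and oxygen ends? N1-C7 drops to a single bond, C7-C2 rises to a double bond, C2-C8 drops to a single bond, and C8-O9 rises to a double bond.

What stands on the product side? N1 is an amide nitrogen, bonded to three carbons: its methyl carbon, C6 and the alkene carbon C7. C8 is an aldehyde carbon on C2.

Barriers are told in electronic energy, at B3LYP-D3(BJ)/def2-SVP; nothing was optimised in a solvent model: the gas-phase geometries are kept, and the energy in such a model is computed on them as they are; the zero of every barrier is the reactant at its lowest located minimum.

This step has a barrier of 12.3 kcal/mol in the gas phase and one of 11.0 kcal/mol in a conductor-like polarizable continuum model of toluene: the change of medium shifts the barrier by -1.3 kcal/mol.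

Across the 155 steps counted in this class, a median shift of -0.9 kcal/mol is found, and a span of -1.5 kcal/mol to -0.2 kcal/mol for eight of ten; this step is one of the counted; it lies within that span.

If a further step of this class is in question, to get the barrier in the conductor-like model of toluene, take 0.9 kcal/mol off the one in the gas phase, the margin being 0.7 kcal/mol, the span's greatest distance from the median; the margin takes up the spread of the shift: how near a continuum model comes to a real solvent is another matter; at 0.7 kcal/mol the margin is over half of the median's 0.9 kcal/mol: the rule says which way the barrier shifts rather than how far.

On the present step 12.3 kcal/mol less 0.9 kcal/mol comes out at 11.4 kcal/mol, while the conductor-like model of toluene gives 11.0 kcal/mol; the two lie 0.4 kcal/mol apart, inside the margin; without the 0.9 kcal/mol of the rule the gap is 1.3 kcal/mol.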